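Let us stand at the reactant end of the path and put the structures on the board: `C1C[C:8](=[O+:3][O-:7])C1.CCC(=O)C1([SH:9])CC1>>CCC(=O)C1([S:9][C:8]2([O:3][OH:7])CCC2)CC1`. Two partners meet here. The one on the left is `[O-:7][O+:3]=[C:8]1CCC1`, a four-membered carbon ring in which one ring carbon carries a chain of two oxygens. That ring carbon is C8. It is doubly bonded to O3, O3 bears the formal positive charge, and O7 at the tip of the chain bears the formal negative charge. The one on the right is `CCC(=O)C1([SH:9])CC1`, a three-membered carbon ring. One ring carbon in it bears two groups: a ketone carbonyl carrying an ethyl group, and the thiol sulfur S9, which holds H9.

Now we read across the arrow. Two bonds form and one breaks. C8-S9 is a new bond, O7-H9 is a new bond, and S9-H9 is lost. C8-O3 drops to a single bond, and the formal charges on O3 and O7 are gone from the drawing. The ketone carbonyl and both rings are drawn alike on the two sides. So H9 passes from S9 to O7, and S9 itself ends up on C8, all in the same step as drawn. The step drawn here, read from left to right, is an addition of the S-H bond of a single thiol molecule across a carbonyl oxide, computed in the gas phase. The path has a single stage.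

The bond orders are of Wiberg's kind, in the IAO basis. What follows is electronic energy at B3LYP-D3(BJ)/def2-SVP in the gas phase, with each barrier counted from the complex of the two partners, wherever nothing else is named. Our eyes go to C8, S9, O7 and H9: once 3% of the stretch of the path in which the bonds change lies behind, the electronic energy at B3LYP-D3(BJ)/def2-SVP in the gas phase has come to 4.5 kcal/mol above the complex of the two partners; C8-S9 measures 2.96 Å (bond order 0.08), O7-H9 measures 1.77 Å (0.12), S9-H9 measures 1.39 Å (0.85).

Where does the transition state lie? The transition state comes at 25% of the stretch of the path in which the bonds change. That saddle point carries, in the calculation, a barrier of 5.4 kcal/mol in electronic energy above the complex of the two partners at B3LYP-D3(BJ)/def2-SVP in the gas phase. Beside it stands a barrier of 7.0 kcal/mol in electronic energy above the complex of the two partners at ωB97M-V/def2-TZVP//B3LYP-D3(BJ)/def2-SVP in the gas phase.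

How far have the three forming and breaking bonds come at that saddle point? At the transition state the three forming and breaking bonds stand, on average, at 21% of their change in bond order; under 40% counts as early and over 60% as late, so it is early; the per cent of the stretch measures something else, the place on the way.

Do O7-H9 and S9-H9 change together, or one after the other? Along the path O7-H9 and S9-H9 change together.

We turn to H9 again, between S9 and O7, and to C8 and S9: once 50% of the stretch of the path in which the bonds change lies behind, the electronic energy at B3LYP-D3(BJ)/def2-SVP in the gas phase has come to 6.0 kcal/mol below the complex of the two partners; C8-S9 measures 2.47 Å (bond order 0.60), O7-H9 measures 1.02 Å (0.69), S9-H9 measures 1.97 Å (0.20). The path goes on beyond the point at 50% of that stretch: the energy there is still 24.7 kcal/mol above the minimum at the product end of the path. For the step as drawn the calculation gives a -30.7 kcal/mol reaction energy in electronic energy between the minima at the two ends of the path at B3LYP-D3(BJ)/def2-SVP in the gas phase.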